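On the reacting double bond of `O=C1C=CC(=O)[CH:1]=[C:2]1F`, C2 carries a fluorine atom and C1 a hydrogen atom, and each of these two carbons is bonded to a carbonyl group of its own. This molecule is a fluorinated benzoquinone: a six-membered carbon ring with two carbonyl groups opposite each other, joined by two short carbon bridges. C1 and C2 make up one bridge. The other bridge is an unlabelled double bond with a hydrogen atom on each carbon, and it takes no part in the reaction as drawn.

The second molecule, `Cl[C:3]#[N+:6][O-:8]`, is a nitrile oxide, an unbranched chain of chlorine, C3, N6 and O8. Chlorine is the one substituent, and it sits on C3. C3 and N6 are drawn with a triple bond between them, N6 carries a formal positive charge and O8 a formal negative charge.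

The two molecules join end to end in one step. C3-C2 forms at the carbon bearing fluorine, and O8-C1 forms at the carbon bearing hydrogen. C3-N6 drops to a double bond, and C2-C1 drops to a single bond. At the transition state the reacting atoms form a ring of five atoms: C1, C2, C3, N6 and O8.

The product is `O=C1C=CC(=O)[C@H:1]2[O:8][N:6]=[C:3](Cl)[C@@:2]12F`, drawn with no formal charges. Its six-membered ring remains, and a five-membered ring is now fused to it. The fluorine atom stays on C2, which is now bonded to C1, C3 and a carbonyl carbon. The hydrogen atom stays on C1, which now also holds O8 and keeps its own carbonyl neighbour. The chlorine atom stays on C3, now double-bonded to N6. Both carbonyl groups and the unlabelled double bond stand unchanged in the six-membered ring.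

This reaction's class has a card, which rests on 54 reactions of our own computing; each is, as drawn, a 1,3-dipolar cycloaddition of a nitrile oxide to an alkene, and has a path that joins its two ends; all of them pair a nitrile oxide with a doubly activated cyclic alkene. At ωB97M-V/def2-TZVP//B3LYP-D3(BJ)/def2-SVP in the gas phase, all energies are electronic; a barrier counts from the separated molecules. On the card the middle eight tenths of the barriers run from 5.1 kcal/mol to 12.6 kcal/mol, around a median of 7.4 kcal/mol. How far such an estimate carries, the members show: left out in turn and given the median of the others, they are missed by 2.3 kcal/mol on the mean; for 56% of them the estimate lies within two kcal/mol. Made without this reaction, the estimate is 7.3 kcal/mol. Its calculated barrier is 10.1 kcal/mol. Against the card's middle eight tenths this barrier lies inside the span. The estimate missed by 2.8 kcal/mol, too low; that is about as large as the card's mean error of 2.3 kcal/mol. At the saddle point, for C3-C2 the card's middle eight tenths run from 2.11 Å to 2.24 Å, the card's estimate is 2.16 Å, the calculated length 2.18 Å; for O8-C1 the card's middle eight tenths run from 2.20 Å to 2.38 Å, the card's estimate is 2.29 Å, the calculated length 2.29 Å. As judged by how far its bonds have changed, the saddle point is early.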